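Shown `c1ccc([CH:2]=[N+:7]=[N-:9])cc1.FC(F)C[C:1]#[CH:5]>>FC(F)C[C:1]1=[CH:5][N:9]=[N:7][C@H:2]1c1ccccc1`, the forecaster reasoned that C2 should be the nucleophilic end of the diazo unit. The step drawn here, read from left to right, is a 1,3-dipolar cycloaddition of a diazo compound to an alkyne. Partner A is `[N-:9]=[N+:7]=[CH:2]c1ccccc1`, which bears C2, N7 and N9, and partner B is `[CH:5]#[C:1]CC(F)F`, which bears C1 and C5. The drawn product is a five-membered ring made of C1, C5, N9, N7 and C2, with the phenyl group on C2 and the difluoroethyl chain on C1. C5 is the terminal carbon of the alkyne and keeps its hydrogen, while N9 is the terminal nitrogen of the diazo unit. C2-C1 and N9-C5 are the two new bonds. C2-N7 drops to a single bond in the drawing, and C1-C5 goes from a triple bond to a double bond.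

The phenyl group on C2 was thought to raise the occupied orbital of partner A and make it a better donor. The forecaster reasoned that the fluorines of partner B should lower the vacant orbital of the alkyne, and that the step should gain from this. The forecaster judged that the alkyne should bring no special activation. For the saddle point, the forecaster expected the two new bonds to differ. The forecaster reasoned that C2-C1 should join a nucleophilic carbon to an electrophilic one, and that this bond should be the shorter of the two. N9-C5 was thought to be the longer one. Both would stay distant from their final lengths, and the alkyne should bend only in part. The forecaster concluded that the transition state should be early, and that an exothermic step should go with that. The forecaster inferred a genuine barrier above the complex of the two partners, and it reasoned that part of the cost of organising the two molecules should already be paid in that complex.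

Now the calculation. The path runs in one stage. The reacting atoms form a ring of five atoms at the transition state, and the two new bonds are the natural place to begin. The optimised structure has a C2-C1 distance of 2.27 Å at the transition state. The forecast of 2.22 Å for C2-C1 turned out 0.05 Å too short, which counts as a hit. At the nitrogen end, the same structure has an N9-C5 distance of 2.24 Å. The forecast of 2.50 Å for N9-C5 turned out 0.26 Å too long. For scale, the path closes on a C2-C1 distance of 1.51 Å at the product end of the path and an N9-C5 distance of 1.43 Å.

Charges are IAO charges and bond orders are Wiberg bond orders in the IAO basis, at B3LYP-D3(BJ)/def2-SVP. How far have the bonds come at the saddle point? The bond order of C2-C1 at the transition state, 0.29, and that of N9-C5, 0.29, are about the same. Among the bonds already present in the partners, the same structure has a bond order of 1.27 for C2-N7 at the transition state, a bond order of 2.55 for C1-C5 and a bond order of 2.27 for N9-N7. C2-C1 has made 29% of its change in bond order, and N9-C5 has made 26% of its change in bond order. The two forming bonds have made 27% of their change in bond order on average. C2-C1 and N9-C5 are about equally far along at the transition state. The blind forecast that the transition state would be early holds: the saddle point is early.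

Charges give a further view of the two reacting carbons, each read at both points of the path. The benzylic carbon of partner A carries -0.22 e on C2 at the reactant end of the path, then -0.13 e on C2 at the transition state. The terminal alkyne carbon of partner B carries -0.22 e on C5 at the reactant end of the path, then -0.24 e on C5 at the transition state.

The frontier orbitals of the separated partners come next. Partner A has the HOMO of partner A at -5.6 eV at B3LYP-D3(BJ)/def2-SVP and the LUMO of partner A at -1.7 eV at B3LYP-D3(BJ)/def2-SVP. Partner B has the HOMO of partner B at -7.8 eV at B3LYP-D3(BJ)/def2-SVP and the LUMO of partner B at 0.7 eV at B3LYP-D3(BJ)/def2-SVP. The gap from the HOMO of partner A to the LUMO of partner B at B3LYP-D3(BJ)/def2-SVP, 6.3 eV, and the gap from the HOMO of partner B to the LUMO of partner A at B3LYP-D3(BJ)/def2-SVP, 6.1 eV, are about the same.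

Energy enters at this point of the discussion. For the energies, what follows is free energy (low modes after Grimme, 1 atm) at ωB97M-V/def2-TZVP on geometries from B3LYP-D3(BJ)/def2-SVP in the gas phase, with each barrier counted from the complex of the two partners, wherever nothing else is named. The cost of deforming each molecule to its saddle-point geometry is the first quantity to examine. The electronic distortion energy of partner B at B3LYP-D3(BJ)/def2-SVP in the gas phase, 11.4 kcal/mol, is smaller than that of partner A, 17.8 kcal/mol. Against that cost stands an electronic interaction energy of -19.1 kcal/mol between the two distorted partners at the transition state at B3LYP-D3(BJ)/def2-SVP in the gas phase. The overall balance of the step is a -41.5 kcal/mol reaction energy between the minima at the two ends of the path, in free energy (low modes after Grimme, 1 atm) at ωB97M-V/def2-TZVP//B3LYP-D3(BJ)/def2-SVP in the gas phase.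

What remains is the height of the step above the complex. With the saddle point and the minima on both sides kept as optimised at B3LYP-D3(BJ)/def2-SVP, the barrier in free energy (low modes after Grimme, 1 atm) above the complex of the two partners in the gas phase comes to 20.5 kcal/mol at B3LYP-D3(BJ)/def2-SVP, 19.6 kcal/mol at PBE0-D3(BJ)/def2-SVP, 20.8 kcal/mol at PBE0-D3(BJ)/def2-TZVP, 23.4 kcal/mol at ωB97X-D/def2-SVP and 23.5 kcal/mol at ωB97M-V/def2-TZVP. The blind forecast of 20.0 kcal/mol for the barrier in free energy (low modes after Grimme, 1 atm) above the complex of the two partners at ωB97M-V/def2-TZVP//B3LYP-D3(BJ)/def2-SVP in the gas phase turned out 3.5 kcal/mol too low.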